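Take this step and read it with me: `Clc1ccc([C:8]2(c3ccc(Cl)cc3)[N:5]=[N:4][CH2:1][S:3]2)cc1>>Clc1ccc([C-:8](c2ccc(Cl)cc2)[S+:3]=[CH2:1])cc1.[N:5]#[N:4]`.

The forecaster thought of a ring that should come apart in one concerted event, with dinitrogen leaving and a three-atom fragment staying behind. What can you read off the drawing yourself? The ring has five atoms. C8 carries two para-chlorophenyl groups and is bonded to S3 and N5. C1 is a plain methylene between S3 and N4, and N4 and N5 share a double bond. On the right, C8 bears the negative formal charge and S3 the positive one, with S3 doubly bonded to C1. Two bonds break, C1-N4 and N5-C8, and N4 and N5 leave as dinitrogen. As drawn, from left to right, this step is a loss of dinitrogen from a 2,5-dihydro-1,3,4-thiadiazole to a reactive thiocarbonyl ylide, which goes on to a thiirane in the Barton-Kellogg olefination.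

Are the two breaking bonds alike? The forecaster reasoned that they were not equivalent. It argued that loosening N5-C8 should put negative charge on a carbon stabilised by both aryl rings. The forecaster concluded that N5-C8 should stretch further. The forecaster pictured C1-N4 as stretching less, since C1 was a plain methylene attached only to sulfur.

How high should the barrier be? The forecaster reasoned that rings of this type were thermally fragile. It also argued that the aryl rings should ease the climb further. And the look of the transition state? The forecaster reasoned that a strongly exergonic step should not have a late transition state. It argued that the nitrogen-nitrogen bond should still be short of a full triple bond there, and it concluded that the transition state should be central rather than early. It guessed a figure for the barrier and a length for each breaking bond.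

Now open the calculation, beginning at the methylene end of the ring. The path opens with C1-N4 at 1.47 Å at the reactant end of the path and reaches C1-N4 at 1.87 Å at the transition state. The forecast of 1.95 Å for C1-N4 came out 0.08 Å too long, which counts as a hit.

What about the bond at the diaryl carbon? Across the ring, the calculation has N5-C8 at 1.51 Å at the reactant end of the path stretching to N5-C8 at 2.19 Å at the transition state. The forecast of 2.25 Å for N5-C8 came out 0.06 Å too long, which counts as a hit. Side by side, N5-C8 at the transition state, 2.19 Å, is longer than C1-N4, 1.87 Å.

Next come bond orders and charges. Charges are IAO charges and bond orders are Wiberg bond orders in the IAO basis, at B3LYP-D3(BJ)/def2-SVP. The calculation assigns a C1-N4 bond order of 0.54 at the transition state and an N5-C8 bond order of 0.36. Around them the same structure carries a C1-S3 bond order of 1.18, an N4-N5 bond order of 2.46 and a C8-S3 bond order of 1.14.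

Look at the two ring carbons now. The path starts from C8 with a charge of 0.01 e at the reactant end of the path and passes through C8 with a charge of -0.13 e at the transition state. At the methylene end it starts from C1 with a charge of -0.26 e at the reactant end of the path and passes through C1 with a charge of -0.37 e at the transition state.

How far has each breaking bond come? C1-N4 has covered 47% of the way to its product bond order, and N5-C8 has covered 63% of the way to its product bond order. On average the two breaking bonds stand at 55% of their change in bond order. The blind forecast that the transition state would be central holds: this is a central transition state.

Now the energies, and you need their terms. Barriers are counted from the reactant at its lowest located minimum; unless something else is named they are given in free energy (harmonic, 1 M), in the gas phase, at ωB97M-V/def2-TZVP//B3LYP-D3(BJ)/def2-SVP. Is the step downhill as drawn? The calculation assigns it a reaction energy in free energy (harmonic, 1 M) between the separate, relaxed molecules of the two sides at ωB97M-V/def2-TZVP//B3LYP-D3(BJ)/def2-SVP in the gas phase that comes to -12.5 kcal/mol.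

What does a surrounding medium do? Going from the gas phase to the SMD (solvation model based on density) continuum model of acetonitrile at B3LYP-D3(BJ)/def2-SVP, in electronic energy, raises the barrier, counted from the reactant at its lowest located minimum, by 2.3 kcal/mol. Going from the gas phase to the SMD (solvation model based on density) continuum model of toluene at B3LYP-D3(BJ)/def2-SVP, in electronic energy, raises the barrier, counted from the reactant at its lowest located minimum, by 1.6 kcal/mol.

And what do you get for the climb itself? On the geometries optimised at B3LYP-D3(BJ)/def2-SVP, the saddle point's and those of the minima on both sides, the barrier in free energy (harmonic, 1 M) above the reactant at its lowest located minimum in the gas phase comes to 17.6 kcal/mol at B3LYP-D3(BJ)/def2-SVP, 17.4 kcal/mol at B3LYP-D3(BJ)/6-31G(d), 24.1 kcal/mol at M06-2X/6-31G(d), 19.9 kcal/mol at PBE0-D3(BJ)/def2-TZVP and 23.1 kcal/mol at ωB97M-V/def2-TZVP. The blind forecast of 24.0 kcal/mol for the barrier in free energy (harmonic, 1 M) above the reactant at its lowest located minimum at ωB97M-V/def2-TZVP//B3LYP-D3(BJ)/def2-SVP in the gas phase came out 0.9 kcal/mol too high, which counts as a hit.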